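Start with what is drawn. The reactant `O=[C:9]([NH2:7])[CH2:1][CH:8]=[O:3]` is a short chain. A primary amide sits at one end, with N7 on the carbonyl carbon C9. A methylene carbon, C1, stands in the middle. An aldehyde sits at the other end, where C8 carries H8 and the oxygen O3. The products are three small molecules: carbon monoxide `[C-:8]#[O+:3]`, ketene `[CH2:1]=[C:9]=O` and ammonia `[NH3:7]`. To get there, the aldehyde hydrogen has to cross the chain. C8-H8 breaks and N7-H8 forms. The chain comes apart in two places: C1-C8 breaks and N7-C9 breaks. The atoms H8, C8, C1, C9 and N7 make up a ring of five in the transition state.

What would one expect from these structures alone? The forecaster reasoned that the small ring through which H8 must pass would be costly. It also reasoned that splitting one molecule into three fragments should be a steep climb, so it expected the barrier to be high. On the sequence, the forecaster thought that the loss of carbon monoxide should come ahead of the loss of ammonia. It reasoned that a formyl carbon whose hydrogen is departing would have nothing to hold it to the chain. The amide bond was expected to give way only once the nitrogen had taken up the hydrogen and could leave as ammonia. From this the forecaster pictured a path in two stages within one transition state: hydrogen transfer with loss of carbon monoxide, then expulsion of ammonia. The forecaster held that the transition state should be late, since it expected the fragmentation to cost so much energy.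

Now the path itself, from the reactant end. Two conventions are needed: barriers are counted from the minimum at the reactant end of the path; unless something else is named they are given in electronic energy, in the gas phase, at B3LYP-D3(BJ)/def2-SVP, and bond orders are Wiberg bond orders in the IAO basis.

The place to look at the start is the gap between H8 and N7, and the two bonds of the chain that are to break. The calculation gives that at 2% of the stretch of the path in which the bonds change the electronic energy at B3LYP-D3(BJ)/def2-SVP in the gas phase is 17.3 kcal/mol above the minimum at the reactant end of the path, with N7-H8 at 2.04 Å (bond order 0.03), C8-H8 at 1.12 Å (0.88), N7-C9 at 1.40 Å (1.14), C1-C8 at 1.72 Å (0.87).

Where does the top of the climb lie? In the calculation, the transition state lies at 30% of the stretch of the path in which the bonds change. The climb to it comes out as a barrier of 56.7 kcal/mol in electronic energy above the minimum at the reactant end of the path at B3LYP-D3(BJ)/def2-SVP in the gas phase. On the same geometries the calculation gives a barrier of 59.3 kcal/mol in electronic energy above the minimum at the reactant end of the path at ωB97M-V/def2-TZVP//B3LYP-D3(BJ)/def2-SVP in the gas phase. On the height, the blind forecast of 70.0 kcal/mol for the barrier in electronic energy above the minimum at the reactant end of the path at B3LYP-D3(BJ)/def2-SVP in the gas phase came out 13.3 kcal/mol too high.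

How does the hydrogen move between its two partners? By the calculation, along the path C8-H8 and N7-H8 change together.

Next, look beyond the top, at where H8 now sits and at what still holds the amide nitrogen to C9. The calculation gives that at 50% of the stretch of the path in which the bonds change the electronic energy at B3LYP-D3(BJ)/def2-SVP in the gas phase is 49.4 kcal/mol above the minimum at the reactant end of the path, with N7-H8 at 1.05 Å (bond order 0.78), C8-H8 at 1.89 Å (0.12), N7-C9 at 1.65 Å (0.67), C1-C8 at 2.41 Å (0.22).

The amide bond has its own place on the path: N7-C9 reaches half of its change at 57% of the stretch of the path in which the bonds change. For the bond to the aldehyde carbon, C1-C8 reaches half of its change at 28% of that stretch. On the sequence of these two bonds, the blind forecast that C1-C8 would change before N7-C9 along the path holds: along the path C1-C8 changes before N7-C9.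

Two questions remain, on the character of the transition state and on the form of the path. On the former, the forecast that the transition state would be late does not hold: judged by how far the bond changes have come, the transition state is central. On the latter, the forecast that the path would run in two stages does not hold: the path has a single stage.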